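The two molecules are `[O-:6][N+:2]#[C:7]Br` and `[CH2:1]=[C:4](C)CC`. In the first, C7 carries a bromine atom and is joined to N2, which bears a formal positive charge, and N2 is joined to O6, which bears a formal negative charge. In the second, C1 is a methylene end, and C4 carries a methyl group and an ethyl group.

What has to happen to reach `CC[C@@:4]1(C)[CH2:1][C:7](Br)=[N:2][O:6]1`? C7-C1 forms and O6-C4 forms, so a ring closes. C1-C4 drops to a single bond, and C7-N2 drops to a double bond. At the saddle point the reacting atoms form a ring of five atoms.

How high would the climb be, judged from the structures alone? The forecaster reasoned that the bromine on the dipole would speed the addition and would also cost something in the approach. It thought that the bromine and the alkyl groups would pull in opposite directions, so the barrier should stay near what it assumed for this kind of addition to a simple alkene. For the reaction energy, the forecaster argued that two pi bonds would be traded for two sigma bonds in an easily closed ring. It expected a strong release of energy, which it thought would be tempered by the quaternary carbon and by the bromine.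

A convention comes before any number: energies are given in electronic energy at ωB97M-V/def2-TZVP//B3LYP-D3(BJ)/def2-SVP in the gas phase, unless something else is named, and a barrier is counted from the separated molecules. The calculation finds a 9.9 kcal/mol barrier in electronic energy above the separated molecules at ωB97M-V/def2-TZVP//B3LYP-D3(BJ)/def2-SVP in the gas phase. On the height of this climb, the blind forecast of 13.0 kcal/mol for the barrier in electronic energy above the separated molecules at ωB97M-V/def2-TZVP//B3LYP-D3(BJ)/def2-SVP in the gas phase came out 3.1 kcal/mol too high. The blind forecast of -45.0 kcal/mol for the reaction energy in electronic energy between the separate, relaxed molecules of the two sides at ωB97M-V/def2-TZVP//B3LYP-D3(BJ)/def2-SVP in the gas phase came out 16.4 kcal/mol too high.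

What does the same saddle point give in other kinds of energy? Zero-point energy is the vibrational energy that a molecule keeps even in its lowest state. For this correction, going from electronic energy to electronic energy with zero-point energy at B3LYP-D3(BJ)/def2-SVP in the gas phase moves the barrier, counted from the separated molecules, by 0.4 kcal/mol, which counts as about the same. One kind further, going from electronic energy to enthalpy at B3LYP-D3(BJ)/def2-SVP in the gas phase moves the barrier, counted from the separated molecules, by 0.1 kcal/mol, which counts as about the same.

Free energy is the next kind, and going from electronic energy to free energy (harmonic, 1 atm) at B3LYP-D3(BJ)/def2-SVP in the gas phase raises the barrier, counted from the separated molecules, by 11.7 kcal/mol. With the low modes treated after Grimme, going from electronic energy to free energy (low modes after Grimme, 1 atm) at B3LYP-D3(BJ)/def2-SVP in the gas phase raises the barrier, counted from the separated molecules, by 11.9 kcal/mol.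

The standard state remains. With both choices made, the computed result is a 19.9 kcal/mol barrier in free energy (low modes after Grimme, 1 M) above the separated molecules at ωB97M-V/def2-TZVP//B3LYP-D3(BJ)/def2-SVP in the gas phase.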